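Look at the reaction as drawn, `C[C:5](=O)[N:2](N)[CH2:7]CN>>NC/[CH:7]=[N:2]\N.C[CH:5]=O`, and start with the groups on its reacting atoms. In the reactant, `C[C:5](=O)[N:2](N)[CH2:7]CN`, the nitrogen N2 bears three substituents: an acetyl group through its carbonyl carbon C5, an amino group, and a two-carbon chain through C7. C5 carries a methyl group and the carbonyl oxygen. C7 is a methylene carbon, H7 is one of its two hydrogens, and its other neighbour is a carbon bearing an amino group.

The class of this step gathers steps that start from one molecule, drawn from two public data sets and recomputed at one level, in each of which, as here, a carbon-hydrogen bond forms, a carbon-hydrogen bond breaks, a carbon-nitrogen bond breaks and a carbon-nitrogen single bond becomes a double bond. The sorting looks at the changing bonds and at which of them share an atom, at nothing beyond in the molecule; the members hold up to 10 non-hydrogen atoms.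

What does this mean for your molecule? Four atoms take part: C5, N2, C7 and H7. Where does H7 go? C7-H7 breaks and C5-H7 forms, so the hydrogen passes from the chain carbon to the carbonyl carbon. What does N2 lose? N2-C5 breaks, and the acetyl carbon parts from the nitrogen. And what of C7-N2? It rises to a double bond. Both carbons that share H7 are bonded to N2 in the reactant, and at the saddle point the reacting atoms C5, N2, C7 and H7 form a ring of four atoms. One molecule goes in and two come out. In `NC/[CH:7]=[N:2]\N` the new feature is that double bond, with C7 now bearing one hydrogen. The other product is acetaldehyde, `C[CH:5]=O`, in which C5 bears the former H7 where N2 stood.

The two barriers told here count from the minimum at the reactant end of the path; in this class one molecule passes through the saddle point; all at B3LYP-D3(BJ)/def2-SVP, geometries and harmonic frequencies too, as an ideal gas at 298.15 K and 1 atm. A free energy of activation holds more than the electronic barrier: the changes in zero-point energy and thermal enthalpy, and the entropy change times minus the temperature. A correction of -1.7 kcal/mol leads from this step's barrier of 80.7 kcal/mol in electronic energy to 79.0 kcal/mol in free energy. Counted over 83 of the class's steps, the correction has a median of -3.5 kcal/mol; the middle four fifths reach from -5.1 kcal/mol to -2.4 kcal/mol; the step told here lies over that range. An estimate for a further step of the class: its electronic barrier with 3.5 kcal/mol taken off, give or take 1.6 kcal/mol; at least four counted steps in five bear that out. Here: 80.7 kcal/mol less 3.5 kcal/mol leaves 77.2 kcal/mol, against 79.0 kcal/mol computed: 1.8 kcal/mol apart, outside the margin.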